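Look at this reaction with me: `C[C:7]1=[CH:6][C:8](=O)[C@:5]1(C)C(F)F>>C/[C:7]([CH:6]=[C:8]=O)=[C:5](\C)C(F)F`. C8-C5 breaks. C8-C6 rises to a double bond. C7-C5 rises to a double bond, and C6-C7 drops to a single bond. What sits around those atoms? C5 carries a methyl group and a difluoromethyl group, C7 carries a methyl group, and C8 carries the oxygen. On the left you have a four-membered ring, on the right an open chain. The step drawn here, read from left to right, is an electrocyclic ring opening of a cyclobutenone to a vinylketene.

Now the questions for today. How high is the climb to the saddle point? And when someone quotes the barrier, which number is meant: does it move with the kind of energy, with the level of theory, with the medium? We need a convention before any number. Barriers are counted from the reactant at its lowest located minimum; unless something else is named they are given in electronic energy, in the gas phase, at ωB97M-V/def2-TZVP//B3LYP-D3(BJ)/def2-SVP. For this step the calculation gives a barrier of 28.8 kcal/mol in electronic energy above the reactant at its lowest located minimum at ωB97M-V/def2-TZVP//B3LYP-D3(BJ)/def2-SVP in the gas phase.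

Start with the kind of energy, and walk away from the bare electronic energy one term at a time. What happens when you include the zero-point energy? Going from electronic energy to electronic energy with zero-point energy at B3LYP-D3(BJ)/def2-SVP in the gas phase lowers the barrier, counted from the reactant at its lowest located minimum, by 1.7 kcal/mol. Back on the reference level, the calculation arrives at a barrier of 27.1 kcal/mol in electronic energy with zero-point energy above the reactant at its lowest located minimum at ωB97M-V/def2-TZVP//B3LYP-D3(BJ)/def2-SVP in the gas phase. Enthalpy comes next, and there the step shows a barrier of 27.2 kcal/mol in enthalpy above the reactant at its lowest located minimum at ωB97M-V/def2-TZVP//B3LYP-D3(BJ)/def2-SVP in the gas phase.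

The free energy of activation is the difference in free energy between the saddle point and the reactant, the quantity that enters the rate constant of the step. Here the computed value is a barrier of 26.9 kcal/mol in free energy (harmonic, 1 atm) above the reactant at its lowest located minimum at ωB97M-V/def2-TZVP//B3LYP-D3(BJ)/def2-SVP in the gas phase. What about the low modes? Treated after Grimme, they give a barrier of 27.0 kcal/mol in free energy (low modes after Grimme, 1 atm) above the reactant at its lowest located minimum at ωB97M-V/def2-TZVP//B3LYP-D3(BJ)/def2-SVP in the gas phase. And the standard state? Change it and you have a barrier of 26.9 kcal/mol in free energy (harmonic, 1 M) above the reactant at its lowest located minimum at ωB97M-V/def2-TZVP//B3LYP-D3(BJ)/def2-SVP in the gas phase. The low-mode treatment on that standard state brings a barrier of 27.0 kcal/mol in free energy (low modes after Grimme, 1 M) above the reactant at its lowest located minimum at ωB97M-V/def2-TZVP//B3LYP-D3(BJ)/def2-SVP in the gas phase.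

Now hold the geometries fixed and change the level of theory. On the geometries optimised at B3LYP-D3(BJ)/def2-SVP, the saddle point's and those of the minima on both sides, the barrier in electronic energy above the reactant at its lowest located minimum in the gas phase comes to 26.5 kcal/mol at B3LYP-D3(BJ)/def2-SVP, 26.6 kcal/mol at B3LYP/6-31G(d), 28.3 kcal/mol at M06-2X/def2-TZVP and 28.8 kcal/mol at ωB97M-V/def2-TZVP. Taken one at a time, going from B3LYP-D3(BJ)/def2-SVP to B3LYP/6-31G(d)//B3LYP-D3(BJ)/def2-SVP, in electronic energy in the gas phase, moves the barrier, counted from the reactant at its lowest located minimum, by 0.1 kcal/mol, which counts as about the same. Then, going from B3LYP-D3(BJ)/def2-SVP to M06-2X/def2-TZVP//B3LYP-D3(BJ)/def2-SVP, in electronic energy in the gas phase, raises the barrier, counted from the reactant at its lowest located minimum, by 1.8 kcal/mol.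

What does a continuum solvent do to the climb? You have four treatments here, two for each of two solvents. Begin with this one: going from the gas phase to a conductor-like polarizable continuum model of acetonitrile at B3LYP-D3(BJ)/def2-SVP, in electronic energy, moves the barrier, counted from the reactant at its lowest located minimum, by 0.4 kcal/mol, which counts as about the same. Next, going from the gas phase to the SMD (solvation model based on density) continuum model of acetonitrile at B3LYP-D3(BJ)/def2-SVP, in electronic energy, moves the barrier, counted from the reactant at its lowest located minimum, by 0.5 kcal/mol, which counts as about the same. Then, going from the gas phase to a conductor-like polarizable continuum model of toluene at B3LYP-D3(BJ)/def2-SVP, in electronic energy, moves the barrier, counted from the reactant at its lowest located minimum, by 0.3 kcal/mol, which counts as about the same. And finally, going from the gas phase to the SMD (solvation model based on density) continuum model of toluene at B3LYP-D3(BJ)/def2-SVP, in electronic energy, moves the barrier, counted from the reactant at its lowest located minimum, by 0.5 kcal/mol, which counts as about the same.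

Where does the step lead? The opening has a reaction energy of 2.4 kcal/mol in electronic energy between the minima at the two ends of the path at B3LYP-D3(BJ)/def2-SVP in the gas phase. The step also has a reaction energy of 3.9 kcal/mol in electronic energy between the minima at the two ends of the path at ωB97M-V/def2-TZVP//B3LYP-D3(BJ)/def2-SVP in the gas phase.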